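Straight from the drawing, the reacting atoms include an aldehyde carbon and a carboxyl carbon, both in one molecule: `C[C:3](C)(C[C:6](=O)[OH:4])[CH:2]=O>>C[C:3]1(C)C[C:6]1=O.O=[CH:2][OH:4]`. The bonds that change in this step: a carbon-carbon bond forms, a carbon-oxygen bond forms, a carbon-carbon bond breaks and a carbon-oxygen bond breaks; the members of its class, steps that start from one molecule, drawn from two public data sets and recomputed here, share this pattern. In the steps of one class the same bonds change and the same ones share an atom; the members have at most 10 non-hydrogen atoms.

Notes on the reactant, `C[C:3](C)([CH:2]=O)C[C:6](=O)[OH:4]`: it is an open chain of four carbons with two methyl branches. C3 is a quaternary carbon carrying the two methyl groups, the aldehyde carbon C2 and a methylene carbon. That methylene joins C3 to C6, the carboxyl carbon, so C3 and C6 are one atom apart along the chain. C2 bears one hydrogen and its carbonyl oxygen. C6 bears its carbonyl oxygen and the hydroxyl oxygen O4, and O4 carries the acid hydrogen.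

C3-C2 breaks, which takes the aldehyde carbon off the quaternary centre. C6-O4 breaks, which takes the hydroxyl oxygen off the carboxyl carbon. C2-O4 forms and joins those two fragments into one new molecule. C3-C6 forms as well. At the saddle point C3, C2, O4 and C6 make up a ring of four atoms.

The new C3-C6 bond closes a three-membered carbon ring through the methylene, giving the cyclopropanone `C[C:3]1(C)C[C:6]1=O`, where C3 now bears C6 and C6 is a ring ketone carbon. The other product is formic acid, `O=[CH:2][OH:4]`, where C2 now bears O4.

The two barriers told here count from the minimum at the reactant end of the path; in this class one molecule passes through the saddle point; all at B3LYP-D3(BJ)/def2-SVP, geometries and harmonic frequencies too, as an ideal gas at 298.15 K and 1 atm. From electronic to Gibbs free energy a barrier adds three changes: zero-point energy, thermal enthalpy, and entropy times minus the temperature. This step has an electronic barrier of 91.9 kcal/mol; in free energy it stands at 90.8 kcal/mol: a correction of -1.1 kcal/mol. Four in five of 92 counted steps of the class show a correction from -6.5 kcal/mol to -2.4 kcal/mol, median -4.9 kcal/mol; this step's correction lies over that range. Taking 4.9 kcal/mol off the electronic barrier of each of these steps gave the one in free energy to within 2.5 kcal/mol in at least four cases in five: the margin to keep. On this step the rule predicts 87.0 kcal/mol, the calculation finds 90.8 kcal/mol, 3.8 kcal/mol away, outside the margin.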